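Look at the groups on the reacting atoms in this step, `C[C:5](C)(c1cccc(Cl)c1)[c:1]1[n:6][o:2][c:9](=O)[o:3]1>>C[C:5](C)(c1cccc(Cl)c1)[N:6]=[C:1]=[O:3].O=[C:9]=[O:2]`: C5 carries two methyl groups, a phenyl ring with chlorine meta to the point of attachment, and C1 of the heterocycle. The step drawn here, read from left to right, is a loss of carbon dioxide from a dioxazolone to an isocyanate (the Lossen type).

What is the molecule on the left? It is one neutral molecule, and its heterocycle has five ring atoms. Walk round that ring: C1 is joined to N6, N6 to O2, O2 to C9, C9 to O3, and O3 back to C1. What sits on the ring? C1 bears C5, and C9 bears an unlabelled carbonyl oxygen outside the ring. N6, O2 and O3 carry nothing beyond their ring neighbours, and no ring atom carries hydrogen.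

What stands on the right? Two separate molecules. One is the isocyanate, a chain in which C5 is bonded to N6, N6 to C1, and C1 to O3. The other is carbon dioxide, with C9 between O2 and the carbonyl oxygen. The heterocycle is gone on this side.

Which bond is new? C5-N6 forms. Which bonds are gone? C5-C1 breaks, N6-O2 breaks and C9-O3 breaks. C5 passes from C1 to N6. Now take the oxygens: C1-O3 rises to a double bond, and O2-C9 rises to a double bond. Where does that leave C1? Its neighbours are N6 and O3, and it carries no carbon. N6 has C1 and C5 as neighbours, with O2 gone from it.

Electronic energies in the gas phase are used throughout; by reaction energy is meant the difference between the separate, relaxed molecules of the two sides; both levels are run on one set of geometries, from B3LYP-D3(BJ)/def2-SVP. From B3LYP/def2-SVP to B3LYP-D3(BJ)/def2-SVP this step's reaction energy goes from -46.0 kcal/mol to -41.7 kcal/mol; that is a shift of +4.3 kcal/mol. For this class (256 counted steps), the median shift is +3.5 kcal/mol and eight of ten fall between +3.2 kcal/mol and +4.2 kcal/mol; among those counted, this step lies over that span. For a further step of this class, add 3.5 kcal/mol to the value at B3LYP/def2-SVP, and the result estimates its reaction energy at B3LYP-D3(BJ)/def2-SVP; the margin is 0.7 kcal/mol (how far the span above reaches from its median); the margin is on the shift between the two levels alone, not on how accurate either level is. Applied to this step, the rule turns -46.0 kcal/mol into -42.5 kcal/mol (plus 3.5 kcal/mol), against -41.7 kcal/mol at B3LYP-D3(BJ)/def2-SVP; the difference, 0.8 kcal/mol, is outside the margin.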